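The reactant `[H]/N=[C:1](N)\[C:4](C)=[N:9]\O` carries two functional groups joined by a single carbon-carbon bond. C1 is the amidine carbon, bearing an imine nitrogen with its hydrogen and an amino group. C4 is the oxime carbon, bearing a methyl group and doubly bonded to N9, which holds the hydroxyl group. In the product `[H]/N=[C:1](N)\[N+:9](O)=[C-:4]\C` the amidine carbon sits on N9, which is drawn with a positive formal charge and still holds its hydroxyl group, while C4 is drawn with a negative formal charge and keeps only the methyl group and its double bond to N9. Two bonds change. C1-N9 forms. C1-C4 breaks. C1, C4 and N9 are the only reacting atoms, so the transition state contains a ring of three atoms, with C1 bridging the other two.

The forecaster reasoned that the charge-separated product should be much less stable than the neutral reactant, so that the transition state should lie late. The forecaster argued that both bond changes pass through the same bridged arrangement, so that they would proceed together. It expected a single continuous stage through one transition state, with no intermediate and no plateau. For the height of the climb, the forecaster thought that the amidine nitrogens could support the migrating carbon. It reasoned that the hydroxyl group would make N9 reluctant to take a new bond and a positive charge, and that the methyl group would give the developing carbanion no support. The forecaster concluded that the cost of the shift itself and the unstable product would set the barrier.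

Two conventions come before the numbers. For the energies, unless something else is named, an energy here is an electronic energy at B3LYP-D3(BJ)/def2-SVP in the gas phase, and a barrier is counted from the minimum at the reactant end of the path. For the bonds, by bond order is meant the Wiberg bond order in the IAO basis.

The path is followed from the reactant end, and the quantities to watch are the distance from C1 to N9 and the length of the bond that ties C1 to C4. In the calculation, at 23% of the stretch of the path in which the bonds change the electronic energy at B3LYP-D3(BJ)/def2-SVP in the gas phase is 50.4 kcal/mol above the minimum at the reactant end of the path, with C1-N9 at 2.00 Å (bond order 0.11), C1-C4 at 1.56 Å (0.89). Where does the summit lie on this stretch? In the calculation, the transition state comes at 62% of the stretch of the path in which the bonds change. On its position, the blind forecast that the transition state would be late holds: judged by how far the bond changes have come, the transition state is late.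

Beyond the summit the same two distances are read again, now with C1 on the nitrogen side of the ring. In the calculation, at 76% of the stretch of the path in which the bonds change the electronic energy at B3LYP-D3(BJ)/def2-SVP in the gas phase is 73.5 kcal/mol above the minimum at the reactant end of the path, with C1-N9 at 1.54 Å (bond order 0.78), C1-C4 at 2.03 Å (0.18).

How are the two bond changes spaced along the stretch? The calculation finds that C1-N9 is half changed at 52% of the stretch of the path in which the bonds change, and that C1-C4 is half changed at 58% of that stretch. On the sequence, the blind forecast that the two bonds would change together along the path is not far off, but the halfway points lean slightly against it: they put C1-N9 a little ahead, though its lead is not wide enough on every measure for a firm call. On the form of the profile, the forecast that the path would run in one stage holds: the path runs in one stage.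

There remains the height of the summit. The calculation gives a 77.4 kcal/mol barrier in electronic energy above the minimum at the reactant end of the path at B3LYP-D3(BJ)/def2-SVP in the gas phase. On the same geometries the calculation gives a 76.0 kcal/mol barrier in electronic energy above the minimum at the reactant end of the path at ωB97M-V/def2-TZVP//B3LYP-D3(BJ)/def2-SVP in the gas phase. As to the height, the blind forecast of 55.0 kcal/mol for the barrier in electronic energy above the minimum at the reactant end of the path at B3LYP-D3(BJ)/def2-SVP in the gas phase came out 22.4 kcal/mol too low.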